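I begin with what the forecaster could see. It had the two drawn reactants, the drawn product, the list of changing bonds, the level and the medium. It had no number from any calculation.

I read the structures myself. Both reactants are the same molecule, `C/C=C\N`. With labels, one is `C/[CH:7]=[CH:3]\N` and the other is `C/[CH:4]=[CH:2]\N`. C3 and C2 each carry the amino group. C7 and C4 each carry the methyl group. The product is `C[C@H:7]1[C@@H:3](N)[C@H:4](C)[C@@H:2]1N`, a ring of four carbons. C2-C7 forms. C4-C3 forms. C2-C4 drops to a single bond. C3-C7 drops to a single bond. Each new bond joins an amino-bearing carbon to a methyl-bearing carbon. The four reacting atoms make a four-membered ring at the saddle point.

Now the forecast. The forecaster reasoned that a one-step thermal union of two alkenes is orbitally forbidden, so it expected a high saddle point. It expected the two new bonds to develop very unequally. The forecaster thought that C2-C7 would be the short one, and that C4-C3 would remain long. The forecaster pictured the nitrogen lone pairs spreading into a developing cationic or radical centre. For the barrier, the forecaster argued that the forbidden character and the small ring should make it large, and that the amino groups should reduce it somewhat. The forecaster concluded that the weakly developed second bond would leave the transition state central overall.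

I turn to the calculation, geometry before anything else. The saddle point shows lengths of 2.17 Å for C2-C7 and 2.17 Å for C4-C3 at the transition state. I want bond orders next, and I fix their meaning: bond orders are Wiberg bond orders in the IAO basis and charges are IAO charges, at B3LYP-D3(BJ)/def2-SVP on the data set's geometries. The calculation gives a bond order of 0.36 for C2-C7 at the transition state and a bond order of 0.36 for C4-C3. On how far the new bonds have come: the two forming bonds have made 37% of their change in bond order on average. On the pair: at the transition state, C2-C7 and C4-C3 are about equally far along. The calculation also gives a synchronicity of 1.00 at the transition state. The two former double bonds come next, with a bond order of 1.13 for C2-C4 at the transition state and a bond order of 1.13 for C3-C7. For the charges the calculation gives C2 with a charge of 0.11 e and C4 with a charge of -0.38 e. It also gives C3 with a charge of 0.11 e and C7 with a charge of -0.38 e.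

Now I need energies, and a convention for them: barriers are counted from the separate reactants, each as the data set optimised it on its own; unless something else is named they are given in electronic energy, in the gas phase, at B3LYP-D3/TZVP. The saddle point and the energies, at B3LYP-D3/TZVP, come from the RGD1 data set, which assigned the saddle point to this reaction with a trained classifier and reports no path followed from it at a DFT level; ours, on the data set's geometries, are the bond orders and charges, at B3LYP-D3(BJ)/def2-SVP. For the climb the calculation gives a 64.2 kcal/mol barrier in electronic energy at B3LYP-D3/TZVP in the gas phase (above the separate reactants, each as the data set optimised it on its own). For the balance of the two sides it gives a -7.3 kcal/mol reaction energy in electronic energy at B3LYP-D3/TZVP in the gas phase (between the molecules of the two sides, each as the data set optimised it on its own). For the way back it gives a reverse barrier of 71.5 kcal/mol in electronic energy at B3LYP-D3/TZVP in the gas phase (above the product as the data set optimised it on its own).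

I go through the items one by one. On C2-C7: the blind forecast of 1.95 Å for C2-C7 at the transition state is 0.22 Å shorter than the calculated value. On C4-C3: the forecast of 2.60 Å for C4-C3 is 0.43 Å longer than the calculated value. On the position of the saddle point: the blind forecast that the transition state would be central does not hold: the saddle point is early. On the barrier: the blind forecast of 35.0 kcal/mol for the barrier in electronic energy at B3LYP-D3/TZVP in the gas phase (above the separate reactants, each as the data set optimised it on its own) lies 29.2 kcal/mol under the calculated value.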